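What bonds have to be made and broken in `C=C[N:1]=[N+:8]=[N-:2].NC(=O)[CH:9]=[CH2:7]>>C=C[N:1]1[N:8]=[N:2][C@H:9](C(N)=O)[CH2:7]1`, and how far does the barrier of this step depend on the kind of calculation?

The bonds to be made are N1-C7 and N2-C9, while N1-N8 drops to a single bond and C7-C9 drops to a single bond. As drawn, from left to right, this step is a 1,3-dipolar cycloaddition of an azide to an alkene.

Let us take the two molecules in turn, with the labels in hand. The azide is vinyl azide, with a chain of three nitrogens. N1 carries the vinyl group and is drawn with a double bond to N8. N8 bears a formal positive charge and is drawn with a double bond to N2. N2 stands at the end of the chain, bears a formal negative charge and has no other neighbour.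

The alkene is acrylamide, and its double bond joins C9 and C7. C9 carries one hydrogen and the primary amide group, attached through the carbonyl carbon. C7 is a methylene end with two hydrogens.

Now pair the atoms: N1 goes with C7, and N2 goes with C9. At the saddle point the reacting atoms form a ring of five atoms, and the amide carbonyl group there is s-cis to the reacting C7-C9 double bond.

The product has a new five-membered ring of N1, N8, N2, C9 and C7, drawn with no formal charges. N1 now bears the vinyl group and C7, and C9 is a stereocentre bearing N2, its hydrogen and the amide group. N8-N2 is drawn double on both sides of the arrow.

Counted from the separated molecules: electronic energies, gas phase, geometries from B3LYP-D3(BJ)/def2-SVP throughout. Between B3LYP-D3(BJ)/def2-SVP and ωB97M-V/def2-TZVP this step's barrier moves by +6.3 kcal/mol: from 10.3 kcal/mol to 16.6 kcal/mol. Over 443 steps of the class, computed alike, that change has a median of +6.3 kcal/mol; its middle eight tenths run from +5.4 kcal/mol to +7.2 kcal/mol: this step lies inside that span. In eight of ten or more of these steps the class's median, added to the barrier at B3LYP-D3(BJ)/def2-SVP, gave the barrier at ωB97M-V/def2-TZVP to within 0.9 kcal/mol: on a next step of the class computed alike allow for that much. For this step the sum is 16.6 kcal/mol and the barrier at ωB97M-V/def2-TZVP 16.6 kcal/mol: 0.0 kcal/mol apart, within the allowance.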